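In the step `C1C[C:9](=[CH2:1])[C:7]1=[CH2:3].FC(F)[CH:6]=[O:2]>>FC(F)[C@@H:6]1[CH2:3][C:7]2=[C:9](CC2)[CH2:1][O:2]1`, the reacting carbons C1 and C3 are the two methylene ends of `[CH2:3]=[C:7]1CC[C:9]1=[CH2:1]`; they stand on C9 and C7. Those two carbons are adjacent members of a four-membered ring. The partner `[O:2]=[CH:6]C(F)F` offers its aldehyde group, C6 and O2, and C6 also bears a hydrogen and the difluoromethyl group. As drawn, from left to right, this step is a hetero-Diels-Alder reaction of a diene with a heterodienophile. Reading the drawn product, C3-C6 forms and C1-O2 forms, and a new six-membered ring closes through O2, C6, C3, C7, C9 and C1. In the same drawing, C6-O2 drops to a single bond, C3-C7 and C9-C1 drop to single bonds, and C7-C9 rises to a double bond. The four-membered ring remains in the product and now carries that double bond.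

The saddle point between these structures is exo, with the difluoromethyl group as the reference group, and there the reacting atoms form a ring of six atoms. This saddle point and the minima on both sides were optimised at B3LYP-D3(BJ)/def2-SVP, and each further level discussed here is a single point on those geometries. The discussion concerns this saddle point alone. How high is the barrier, level by level? What reaction energy stands beside it?

Unless the sentence names something else, read every energy as electronic energy at B3LYP-D3(BJ)/def2-SVP in the gas phase and every barrier as measured from the separated molecules. What does the level of the geometries itself give? The calculation arrives at a 12.1 kcal/mol barrier at B3LYP-D3(BJ)/def2-SVP in the gas phase, in electronic energy, above the separated molecules. Beside it stands a reaction energy of -29.7 kcal/mol at B3LYP-D3(BJ)/def2-SVP in the gas phase, in electronic energy, between the separate, relaxed molecules of the two sides.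

The single points begin with B3LYP/6-31G(d). On those geometries the calculation yields an 18.1 kcal/mol barrier at B3LYP/6-31G(d)//B3LYP-D3(BJ)/def2-SVP in the gas phase, in electronic energy, above the separated molecules. For the step as a whole it returns a reaction energy of -24.6 kcal/mol at B3LYP/6-31G(d)//B3LYP-D3(BJ)/def2-SVP in the gas phase, in electronic energy, between the separate, relaxed molecules of the two sides. Set against B3LYP-D3(BJ)/def2-SVP, B3LYP/6-31G(d)//B3LYP-D3(BJ)/def2-SVP raises the barrier, counted from the separated molecules, by 6.0 kcal/mol; both barriers are in electronic energy in the gas phase.

Another functional and another basis set enter with PBE0-D3(BJ)/def2-TZVP. On the same geometries the result is a 13.6 kcal/mol barrier at PBE0-D3(BJ)/def2-TZVP//B3LYP-D3(BJ)/def2-SVP in the gas phase, in electronic energy, above the separated molecules. Its counterpart for the whole step is a reaction energy of -33.4 kcal/mol at PBE0-D3(BJ)/def2-TZVP//B3LYP-D3(BJ)/def2-SVP in the gas phase, in electronic energy, between the separate, relaxed molecules of the two sides. Set against B3LYP-D3(BJ)/def2-SVP, PBE0-D3(BJ)/def2-TZVP//B3LYP-D3(BJ)/def2-SVP raises the barrier, counted from the separated molecules, by 1.5 kcal/mol; both barriers are in electronic energy in the gas phase.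

The remaining level is ωB97M-V/def2-TZVP. On those geometries the calculation reaches an 18.9 kcal/mol barrier at ωB97M-V/def2-TZVP//B3LYP-D3(BJ)/def2-SVP in the gas phase, in electronic energy, above the separated molecules. The step as a whole then carries a reaction energy of -30.3 kcal/mol at ωB97M-V/def2-TZVP//B3LYP-D3(BJ)/def2-SVP in the gas phase, in electronic energy, between the separate, relaxed molecules of the two sides. Set against B3LYP-D3(BJ)/def2-SVP, ωB97M-V/def2-TZVP//B3LYP-D3(BJ)/def2-SVP raises the barrier, counted from the separated molecules, by 6.8 kcal/mol; both barriers are in electronic energy in the gas phase.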